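`C/[N+:5]([CH2-:7])=[CH:1]/c1ccc(F)cc1.Br[C:8]#[CH:4]>>C[N:5]1[CH2:7][CH:4]=[C:8](Br)[C@H:1]1c1ccc(F)cc1`

`C/[N+:5]([CH2-:7])=[CH:1]/c1ccc(F)cc1.CS[C:8]#[CH:4]>>CS[C:8]1=[CH:4][CH2:7][N:5](C)[C@@H:1]1c1ccc(F)cc1`

The two reactions shown share their class: either one, taken from left to right as drawn, is a 1,3-dipolar cycloaddition of an azomethine ylide to an alkyne.

The single change between the two structures is the group on C8: a bromine atom in the bromo member and a methylthio group, bound through its sulfur, in the methylthio member. On the left-hand side of each reaction stand two separate molecules. One is the azomethine ylide, the same in both members: N5 bears a methyl group, a positive formal charge and a double bond to C1; C1 carries the fluorophenyl ring and one hydrogen; C7 is a methylene end with a negative formal charge, single-bonded to N5. The other is a terminal alkyne, with C8 triple-bonded to C4 and C4 carrying one hydrogen. On the right-hand side of each reaction stands one molecule, a five-membered ring of N5, C7, C4, C8 and C1, with neither formal charge left. The right-hand side has two bonds that the left-hand side lacks: C1-C8 and C7-C4. C1-N5 drops to a single bond. C8-C4 is a double bond on the right-hand side, in place of the triple bond. No pair of atoms bonded on the left-hand side comes apart. The changed group stands directly on C8, an atom whose bonds change, on both sides: on the alkyne carbon at the left, on the ring double bond at the right, where C8 is also bonded to C1.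

Only the level changes; the reaction energies stay electronic and in the gas phase; a difference of 1.0 kcal/mol or less is too close to call; above that, the lower reaction energy is the more negative or less positive one; right-hand side less left-hand side, taken between the separate, relaxed molecules of the two sides: that is either member's reaction energy; the structures of reactants and products were optimised once, at B3LYP-D3(BJ)/def2-SVP, and both levels use them.

At B3LYP/def2-SVP the bromo member shows a reaction energy of -80.9 kcal/mol, the methylthio member one of -75.9 kcal/mol: a difference of 5.0 kcal/mol, and the bromo member lies lower.

The bromo member has a reaction energy of -89.3 kcal/mol at B3LYP-D3(BJ)/def2-SVP, the methylthio member one of -85.1 kcal/mol; the difference comes to 4.2 kcal/mol, and the lower value belongs to the bromo member.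

The methylthio member's reaction energy less the bromo member's equals the energy of an exchange on paper, in which the methylthio member's reaction runs forwards and the bromo member's backwards.

Between B3LYP/def2-SVP and B3LYP-D3(BJ)/def2-SVP the shifts in reaction energy are -8.4 kcal/mol for the bromo member, -9.2 kcal/mol for the methylthio member: the difference goes from +5.0 kcal/mol to +4.2 kcal/mol, a change of 0.8 kcal/mol.

The count for this class covers 876 pairs built from 582 reactions: one reaction energy shifts by 7.5 kcal/mol and a pair's difference by 0.6 kcal/mol (median sizes); in eight pairs out of ten the difference changes by 1.2 kcal/mol at most; 784 pairs can be ranked at B3LYP/def2-SVP, and at B3LYP-D3(BJ)/def2-SVP the ranking is unchanged in 755, reversed in none and lost, as too close, in 29; the pairs counted for the class include this pair.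

For a pair of the class that was not counted, the difference at B3LYP-D3(BJ)/def2-SVP can be put equal to the one at B3LYP/def2-SVP, a rule that is off by 1.2 kcal/mol or less eight times out of ten; the lower member stays the lower in 755 of 784 pairs that can be ranked; a difference changes by 0.6 kcal/mol in the median, a reaction energy on its own shifts by 7.5 kcal/mol: at least twice as much; agreement between the two settings is counted; the accuracy of either level is a separate matter.

Held against that rule, this pair's difference changes by 0.8 kcal/mol, within the rule's 1.2 kcal/mol; at B3LYP/def2-SVP as at B3LYP-D3(BJ)/def2-SVP, the lower reaction energy belongs to the bromo member.

How often such an estimate holds was counted on some computed cases of the class; for further cases it may hold less often.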